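`O=[S:6]1(=O)[CH2:7][CH:5]=[C:1](C2CC2)[CH2:2]1`

Two bonds have to break: C7-S6 and C2-S6. C7-C5 rises to a double bond. C1-C2 rises to a double bond. C5-C1 drops to a single bond. That is the whole list of changes, and I check it against the drawing. The reactant is `O=[S:6]1(=O)[CH2:7][CH:5]=[C:1](C2CC2)[CH2:2]1`. Its ring has five atoms: S6, C7, C5, C1 and C2. S6 carries two oxygens. C1 carries the cyclopropyl group, which stays untouched. C5 and C1 share the ring's double bond. C7 and C2 are the two methylene carbons, one on each side of S6. Once S6 has lost both carbons, it leaves with its oxygens as `O=S=O`. The four carbons that remain form the open chain C7, C5, C1, C2, and the second product is `C=CC(=C)C1CC1`. One reactant, two products.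

The saddle point and the minima on both sides were optimised at B3LYP-D3(BJ)/def2-SVP, in the gas phase. Every other level is a single point on those geometries. Three questions are open. How high is the saddle point above the reactant? What does each other level do to that barrier? And how much energy lies between reactant and products? I fix the convention now: barriers are counted from the reactant at its lowest located minimum; unless something else is named they are given in electronic energy, in the gas phase, at B3LYP-D3(BJ)/def2-SVP.

I take the shifts before the barriers. I start by keeping the functional of the geometry's own level and changing only the basis set. In electronic energy in the gas phase, the change from B3LYP-D3(BJ)/def2-SVP to B3LYP-D3(BJ)/6-31G(d)//B3LYP-D3(BJ)/def2-SVP raises the barrier, counted from the reactant at its lowest located minimum, by 3.4 kcal/mol. The next basis set stays with that functional too. In electronic energy in the gas phase, the change from B3LYP-D3(BJ)/def2-SVP to B3LYP-D3(BJ)/def2-TZVP//B3LYP-D3(BJ)/def2-SVP raises the barrier, counted from the reactant at its lowest located minimum, by 6.4 kcal/mol. Now I leave that functional. The next level pairs a new functional with the basis set of the first shift. In electronic energy in the gas phase, the change from B3LYP-D3(BJ)/def2-SVP to M06-2X/6-31G(d)//B3LYP-D3(BJ)/def2-SVP raises the barrier, counted from the reactant at its lowest located minimum, by 11.1 kcal/mol. The last level puts a third functional on the geometry's own basis set. In electronic energy in the gas phase, the change from B3LYP-D3(BJ)/def2-SVP to ωB97X-D/def2-SVP//B3LYP-D3(BJ)/def2-SVP raises the barrier, counted from the reactant at its lowest located minimum, by 9.4 kcal/mol.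

Now the barriers themselves, in the same order. My starting point is an 18.9 kcal/mol barrier in electronic energy above the reactant at its lowest located minimum at B3LYP-D3(BJ)/def2-SVP in the gas phase. The first single point gives a 22.2 kcal/mol barrier in electronic energy above the reactant at its lowest located minimum at B3LYP-D3(BJ)/6-31G(d)//B3LYP-D3(BJ)/def2-SVP in the gas phase. The second gives a 25.3 kcal/mol barrier in electronic energy above the reactant at its lowest located minimum at B3LYP-D3(BJ)/def2-TZVP//B3LYP-D3(BJ)/def2-SVP in the gas phase. The third gives a 29.9 kcal/mol barrier in electronic energy above the reactant at its lowest located minimum at M06-2X/6-31G(d)//B3LYP-D3(BJ)/def2-SVP in the gas phase. The fourth gives a 28.3 kcal/mol barrier in electronic energy above the reactant at its lowest located minimum at ωB97X-D/def2-SVP//B3LYP-D3(BJ)/def2-SVP in the gas phase.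

That leaves the two ends of the step, reactant and products. I keep the same order. The calculation starts with a reaction energy of 8.6 kcal/mol in electronic energy between the separate, relaxed molecules of the two sides at B3LYP-D3(BJ)/def2-SVP in the gas phase. Next on my list is a reaction energy of 13.0 kcal/mol in electronic energy between the separate, relaxed molecules of the two sides at B3LYP-D3(BJ)/6-31G(d)//B3LYP-D3(BJ)/def2-SVP in the gas phase. Then comes a reaction energy of 14.2 kcal/mol in electronic energy between the separate, relaxed molecules of the two sides at B3LYP-D3(BJ)/def2-TZVP//B3LYP-D3(BJ)/def2-SVP in the gas phase. After that I write down a reaction energy of 16.9 kcal/mol in electronic energy between the separate, relaxed molecules of the two sides at M06-2X/6-31G(d)//B3LYP-D3(BJ)/def2-SVP in the gas phase. My list closes with a reaction energy of 13.2 kcal/mol in electronic energy between the separate, relaxed molecules of the two sides at ωB97X-D/def2-SVP//B3LYP-D3(BJ)/def2-SVP in the gas phase. Outside that comparison, ωB97M-V/def2-TZVP, which benchmarks usually find more accurate, gives this step a barrier of 34.4 kcal/mol and a reaction energy of +18.5 kcal/mol on the same geometries.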